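Notes to self on the step `[H]/[C-:9]=[O+:6]\[CH:4](N)[CH:8](N)O>>N[CH:8](O)[CH:9]1[O:6][CH:4]1N`. Start with what sits where in `[H]/[C-:9]=[O+:6]\[CH:4](N)[CH:8](N)O`. C9 carries a hydrogen and a formal negative charge and is drawn doubly bonded to O6, which carries the formal positive charge. O6 is also bonded to C4. C4 bears an amino group and a hydrogen and is bonded to C8. C8 bears an amino group, a hydroxyl group and a hydrogen, and it is the end of the chain.

Now the product, `N[CH:8](O)[CH:9]1[O:6][CH:4]1N`. C9, O6 and C4 make up a three-membered ring. C8, still with its amino and hydroxyl groups, now hangs on C9. Reading the two drawings against each other gives the bond changes. C9-C4 forms, and that is what makes the ring. C9-C8 forms. C4-C8 breaks. C9-O6 drops to a single bond. In effect the whole carbon C8 with its two heteroatom groups changes its neighbour from C4 to C9 in the same step in which the ring is made. At the saddle point three of the four labelled atoms form a ring, and one of the changing bonds lies outside it.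

Geometries of the saddle point and of the minima on both sides come from B3LYP-D3(BJ)/def2-SVP; the other levels are single points on those geometries. Convention for what comes next: unless something else is named, an energy here is an electronic energy at B3LYP-D3(BJ)/def2-SVP in the gas phase, and a barrier is counted from the minimum at the reactant end of the path.

Questions to keep open while reading. How high is the climb for a step that breaks a carbon-carbon bond and makes two? How does that number differ at the other two levels? And what does the step give back at the end?

As for the climb, on the geometries optimised at B3LYP-D3(BJ)/def2-SVP, the saddle point's and those of the minima on both sides, the barrier in electronic energy above the minimum at the reactant end of the path in the gas phase comes to 57.9 kcal/mol at B3LYP-D3(BJ)/def2-SVP, 52.1 kcal/mol at M06-2X/def2-TZVP and 54.5 kcal/mol at ωB97M-V/def2-TZVP. Now the shifts, one level at a time. For the M06-2X single points, going from B3LYP-D3(BJ)/def2-SVP to M06-2X/def2-TZVP//B3LYP-D3(BJ)/def2-SVP, in electronic energy in the gas phase, lowers the barrier, counted from the minimum at the reactant end of the path, by 5.9 kcal/mol. For the second set of single points, going from B3LYP-D3(BJ)/def2-SVP to ωB97M-V/def2-TZVP//B3LYP-D3(BJ)/def2-SVP, in electronic energy in the gas phase, lowers the barrier, counted from the minimum at the reactant end of the path, by 3.5 kcal/mol.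

Then the other end of the path. At the geometry's own level the calculation finds a reaction energy of -43.3 kcal/mol in electronic energy between the minima at the two ends of the path at B3LYP-D3(BJ)/def2-SVP in the gas phase. The next level has a reaction energy of -49.6 kcal/mol in electronic energy between the minima at the two ends of the path at M06-2X/def2-TZVP//B3LYP-D3(BJ)/def2-SVP in the gas phase. The remaining entry for my summary card is a reaction energy of -46.9 kcal/mol in electronic energy between the minima at the two ends of the path at ωB97M-V/def2-TZVP//B3LYP-D3(BJ)/def2-SVP in the gas phase.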